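What happens at the saddle point when this ring falls apart, and how high is the climb, for `C[C@@:6]1(c2ccccc2F)[CH:3]=[CH:5][CH2:2][S:1]1(=O)=O>>C/[C:6](c1ccccc1F)=[CH:3]/[CH:5]=[CH2:2].O=[S:1]=O`?

The forecaster's first thought on seeing the structures was that both carbon-sulfur bonds should stretch in one event as the ring came apart. As drawn, from left to right, this step is a cheletropic loss of sulfur dioxide from a 3-sulfolene to a diene.

Before we weigh that thought, let us read the drawing slowly, the way you can at your desk. The reactant is a five-membered ring. Going round it from sulfur, the atoms are S1, C2, C5, C3 and C6. The sulfur carries two oxygens. C2 is a plain methylene. C6 is a quaternary carbon with a methyl group and a phenyl ring that has fluorine at its ortho position. C3 and C5 share the ring's double bond. Across the arrow, C6-S1 and C2-S1 break, C6-C3 and C5-C2 rise to double bonds, and C3-C5 drops to a single bond. The sulfur leaves with its two oxygens as a separate molecule.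

Now back to the forecaster and those two different ends of the ring. The forecaster reasoned that the two ends should behave differently. It reasoned that partial radical or cationic character at C6 would spread into the aryl ring and gain support from the methyl group. It expected C6-S1 to be far stretched at the saddle point, and it expected C2-S1 to stretch moderately beyond its starting value. One bond far gone and the other moderately stretched should put the saddle point roughly midway along the path. For the height, the forecaster thought that the departure of so stable a molecule as sulfur dioxide would help. It also reasoned that the conjugation forming at the saddle point would pay for the lost carbon-sulfur bonding only in part. The forecaster concluded with a single figure for the barrier.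

Now let us take the calculation item by item. Begin at the quaternary carbon. The optimised structures have C6-S1 measuring 1.92 Å at the reactant end of the path and C6-S1 measuring 2.53 Å at the transition state. The forecast of 2.55 Å for C6-S1 is 0.02 Å longer than the calculated value and counts as a hit.

Now the methylene end, where the calculation has C2-S1 measuring 1.84 Å at the reactant end of the path and C2-S1 measuring 2.19 Å at the transition state. The forecast of 2.30 Å for C2-S1 is 0.11 Å longer than the calculated value and counts as a hit. Side by side, C6-S1 at the transition state, 2.53 Å, is longer than C2-S1, 2.19 Å.

Lengths are only one measure of a bond. Bond orders are Wiberg bond orders in the IAO basis and charges are IAO charges, at B3LYP-D3(BJ)/def2-SVP. With that in hand, how far have the bonds come? The breaking pair shows a C6-S1 bond order of 0.23 at the transition state and a C2-S1 bond order of 0.41. The carbon frame of the ring shows a C6-C3 bond order of 1.34, a C5-C2 bond order of 1.32 and a C3-C5 bond order of 1.52. The sulfur, for its part, carries a charge of 1.86 e on S1 at the reactant end of the path and then a charge of 1.49 e on S1 at the transition state. C6-S1 stands at 65% of its change in bond order, and C2-S1 stands at 47% of its change in bond order. On average the two breaking bonds stand at 56% of their change in bond order. The blind forecast that the transition state would be central holds: the saddle point is central.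

The remaining question is the height, and it needs its convention. Unless something else is named, an energy here is an electronic energy at ωB97M-V/def2-TZVP on geometries from B3LYP-D3(BJ)/def2-SVP in the gas phase, and a barrier is counted from the minimum at the reactant end of the path. For the whole step the calculation gives a reaction energy of 10.4 kcal/mol in electronic energy between the minima at the two ends of the path at ωB97M-V/def2-TZVP//B3LYP-D3(BJ)/def2-SVP in the gas phase. The climb to the saddle point comes next, and in the calculation keeping the structures of the saddle point and of the minima on both sides as B3LYP-D3(BJ)/def2-SVP gave them, the barrier in electronic energy above the minimum at the reactant end of the path in the gas phase is 17.3 kcal/mol at B3LYP-D3(BJ)/def2-SVP, 19.0 kcal/mol at B3LYP-D3(BJ)/6-31G(d), 28.3 kcal/mol at PBE0-D3(BJ)/def2-TZVP, 26.2 kcal/mol at ωB97X-D/6-311+G(d,p) and 31.1 kcal/mol at ωB97M-V/def2-TZVP. The blind forecast of 31.0 kcal/mol for the barrier in electronic energy above the minimum at the reactant end of the path at ωB97M-V/def2-TZVP//B3LYP-D3(BJ)/def2-SVP in the gas phase lies 0.1 kcal/mol under the calculated value and counts as a hit.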